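How far has the single new bond come by the time this chain reaches its transition state? Start with the drawing: `Brc1ccc(/[CH:9]=[CH:11]/[CH:10]=[CH:7]\[CH:3]=[CH:2]/[CH:6]=[CH2:8])cc1>>Brc1ccc([C@@H:9]2[CH2:8]\[CH:6]=[CH:2]/[CH:3]=[CH:7]\[CH:10]=[CH:11]/2)cc1`. Read the left side outward from the benzene ring. The bromophenyl group sits on C9, and from C9 the chain runs through C11, C10, C7, C3, C2 and C6 to C8, a methylene end. Four double bonds alternate along the chain: C11-C9, C7-C10, C2-C3 and C8-C6. Now read the right side. C8 and C9 are joined, so a ring of eight carbons closes, and C9 is now a ring carbon bearing the bromophenyl group and one hydrogen.

What has to change? The drawing shows one bond that forms, C8-C9. C6-C2 rises to a double bond, as do C3-C7 and C10-C11, while C8-C6, C2-C3, C7-C10 and C11-C9 each drops to a single bond. As drawn, from left to right, this step is an 8 pi electrocyclic ring closure of an octatetraene. The barrier is counted from the lowest conformer of the tetraene; the reactant end of the computed path is a coiled form of the chain that lies above that conformer, so a height counted from that end is smaller and is not the barrier of the reaction.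

What does the top of the path look like? For the bonding, note that by bond order is meant the Wiberg bond order in the IAO basis, by charge the IAO charge, at B3LYP-D3(BJ)/def2-SVP. The optimised saddle point has C8-C9 measuring 2.26 Å at the transition state, with a bond order of 0.33 for C8-C9. The closed ring has C8-C9 measuring 1.54 Å at the product end of the path. Here is the answer to our opening question: C8-C9 has covered 30% of the way to its product bond order at the transition state, and this is an early transition state.

And the bonds along the chain? Take the three bonds that rise to a double bond. These show a bond order of 1.38 for C6-C2 at the transition state, a bond order of 1.39 for C3-C7 and a bond order of 1.42 for C10-C11. Now take the four that drop to a single bond. The two at the ends of the chain show a bond order of 1.49 for C8-C6 and a bond order of 1.40 for C11-C9. The two inner ones show a bond order of 1.45 for C2-C3 and a bond order of 1.43 for C7-C10.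

Does charge move between the two reacting ends? At the methylene end you compare a charge of -0.26 e on C8 at the reactant end of the path with a charge of -0.24 e on C8 at the transition state. At the end bearing the bromophenyl group, you compare a charge of -0.11 e on C9 at the reactant end of the path with a charge of -0.10 e on C9 at the transition state.

How high is the climb? Here the level is ωB97M-V/def2-TZVP//B3LYP-D3(BJ)/def2-SVP in the gas phase, the energies are given in electronic energy and a barrier is counted from the reactant at its lowest located minimum, unless something else is named. The calculation arrives at a barrier that comes to 15.9 kcal/mol in electronic energy above the reactant at its lowest located minimum at ωB97M-V/def2-TZVP//B3LYP-D3(BJ)/def2-SVP in the gas phase. And where does the step end? The ring closure comes out with a reaction energy of -11.0 kcal/mol in electronic energy between the reactant and the product, each at its lowest located minimum at ωB97M-V/def2-TZVP//B3LYP-D3(BJ)/def2-SVP in the gas phase.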